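`COc1ccc([C:9]2=[CH:5][S:2][C@@H:3]2C)cc1>>COc1ccc(/[C:9]([CH:5]=[S:2])=[CH:3]\C)cc1`

`C[C@@H:3]1[S:2][CH:5]=[C:9]1c1ccccn1>>C/[CH:3]=[C:9](\c1ccccn1)[CH:5]=[S:2]`

The two reactions shown share their class: either one, taken from left to right as drawn, is a four-electron ring opening of a 2H-thiete.

Both reactions start from the same bench-familiar kind of core: a four-membered ring of one sulfur and three carbons, with a methyl group on its saturated carbon. Going round that ring, S2 is bonded to C3, C3 to C9, C9 to C5 by a double bond, and C5 back to S2. That ring is what stands on the left-hand side of each reaction, in the 4-methoxyphenyl member and in the 2-pyridyl member alike. On the right-hand side of each stands an open chain with a carbon-sulfur double bond at one end. The bond S2-C3 is lost, and that opens the ring. S2-C5 rises to a double bond, C9-C3 rises to a double bond, and C5-C9 drops to a single bond. The one group that changes is the ring attached to C9: a 4-methoxyphenyl group in one member, a 2-pyridyl group in the other. On both sides it sits directly on C9, an atom whose bonds change. The methoxy oxygen of the one group lies further off, at the far end of its benzene ring, while the nitrogen of the other lies next to the ring carbon joined to C9.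

Neither the kind of energy nor the medium changes: each number is an electronic reaction energy in the gas phase; a reaction energy is, for both members, the difference between the reactant and the product, each at its lowest located minimum, left-hand side subtracted from right-hand side; reaction energies are ranked with their signs, the more negative being the lower, and not ranked at 1.0 kcal/mol or less apart; at neither level is a structure relaxed again: reactants and products stand as optimised at B3LYP-D3(BJ)/def2-SVP.

At B3LYP/def2-SVP the reaction energy of the 4-methoxyphenyl member is -3.6 kcal/mol and that of the 2-pyridyl member -1.7 kcal/mol, so that the 4-methoxyphenyl member lies 1.9 kcal/mol lower.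

The reaction energies at B3LYP-D3(BJ)/def2-SVP are -4.3 kcal/mol (the 4-methoxyphenyl member) and -2.4 kcal/mol (the 2-pyridyl member): a difference of 1.9 kcal/mol, and the 4-methoxyphenyl member lies lower.

The difference, the 2-pyridyl member's reaction energy less the 4-methoxyphenyl member's, is itself a reaction energy: that of a formal exchange, the 2-pyridyl member's reaction run forwards and the 4-methoxyphenyl member's run backwards.

The 4-methoxyphenyl member's reaction energy shifts by -0.7 kcal/mol between B3LYP/def2-SVP and B3LYP-D3(BJ)/def2-SVP; the 2-pyridyl member's shifts by -0.7 kcal/mol: the difference stays at +1.9 kcal/mol, the same to the tenth.

From 97 reactions of this class 120 pairs were formed and counted: the median shift of a reaction energy is 0.8 kcal/mol in size, the median change of a difference 0.4 kcal/mol; eight in ten differences change by 0.7 kcal/mol or less; a lower member can be named at B3LYP/def2-SVP in 81 pairs: at B3LYP-D3(BJ)/def2-SVP the same member is lower in 79, the other in none, and the call is too close in 2; this pair is one of the pairs counted for the class.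

If a pair is a new one of this class, the difference at B3LYP-D3(BJ)/def2-SVP can be put equal to the one at B3LYP/def2-SVP, a rule that is off by 0.7 kcal/mol or less eight times out of ten; the ranking is kept in 79 of 81 ranked pairs; one reaction energy alone shifts by 0.8 kcal/mol in the median, at least double the 0.4 kcal/mol of a difference; the counts compare one setting with the other and give no verdict on either level.

In this pair the difference is the same to the tenth at both settings, within the rule's 0.7 kcal/mol; at B3LYP/def2-SVP as at B3LYP-D3(BJ)/def2-SVP, the lower reaction energy belongs to the 4-methoxyphenyl member.

How often such an estimate holds was counted on some computed cases of the class; for further cases it may hold less often.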